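`F[C@H:4]1[CH:1]=[CH:3][O:9]1>>F/[CH:4]=[CH:1]\[CH:3]=[O:9]`

`C[Si](C)(C)[C@H:4]1[CH:1]=[CH:3][O:9]1>>C[Si](C)(C)/[CH:4]=[CH:1]\[CH:3]=[O:9]`

Read from left to right, both reactions drawn here are of one class: each is a four-electron ring opening of a 2H-oxete.

What stays the same in both reactions is the ring: four atoms, O9, C3, C1 and C4, closed by the single bond O9-C4, with a double bond between C3 and C1. C4 is the one saturated ring carbon and bears one hydrogen. In each reaction one bond breaks, O9-C4, and none forms, so the ring opens to a chain of the same four atoms. Along that chain, O9-C3 rises to a double bond, C1-C4 rises to a double bond, and C3-C1 drops to a single bond. The one group that changes sits directly on C4, a reacting atom that loses its bond to O9: a fluorine atom in the fluoro member, a trimethylsilyl group, attached through silicon, in the trimethylsilyl member. Each product is an open-chain unsaturated aldehyde, with C3 as the aldehyde carbon and the group still on C4, a carbon of the new carbon-carbon double bond.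

The zero of both barriers is the reactant at its lowest located minimum; no lower barrier is named where the two lie within 1.0 kcal/mol; the numbers compared are electronic energies at B3LYP-D3(BJ)/def2-SVP; the energies in both media rest on the geometries optimised in the gas phase. In the gas phase the barrier is 29.7 kcal/mol for the fluoro member and 23.8 kcal/mol for the trimethylsilyl member; between the two lies a gap of 5.9 kcal/mol, the trimethylsilyl member being the lower. The fluoro member's barrier stands at 28.4 kcal/mol and the trimethylsilyl member's at 23.1 kcal/mol in a conductor-like polarizable continuum model of acetonitrile; between the two lies a gap of 5.3 kcal/mol, the trimethylsilyl member being the lower. The change from the gas phase to the conductor-like model of acetonitrile moves the fluoro member's barrier by -1.3 kcal/mol and the trimethylsilyl member's by -0.7 kcal/mol; the gap between the two, counted as the trimethylsilyl member's barrier less the fluoro member's, changes from -5.9 kcal/mol to -5.3 kcal/mol, by 0.6 kcal/mol. Taking the counted pairs of the class together, 368 pairs of 264 reactions, by size, the median move is 1.8 kcal/mol for a barrier and 0.4 kcal/mol for a gap, and eight gaps of ten move by 0.9 kcal/mol or less; of the 296 pairs whose gap is called in the gas phase, the order in the conductor-like model of acetonitrile is the same in 287, the reverse in none and too close to call in 9; the count takes in this pair too. For a further pair of this class, the estimate of the gap in the conductor-like model of acetonitrile is the gap in the gas phase, to within 0.9 kcal/mol in eight cases of ten; against a gap's 0.4 kcal/mol, a barrier's own median move is 1.8 kcal/mol: twice as much or more; what is counted is what the change of medium does to a pair's gap, not the error of the continuum model. For this pair the gap's move is 0.6 kcal/mol: within the 0.9 kcal/mol that covers eight cases of ten; the trimethylsilyl member has the lower barrier in the gas phase and in the conductor-like model of acetonitrile alike: the order holds.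

How often such an estimate holds was counted on some computed cases of the class; for further cases it may hold less often.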